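Which of the new carbon-carbon bonds is the shorter at the saddle point? I begin with the drawing: `C(C)CCCCCC/[CH:5]=[CH:2]/C(C(F)(F)F)=O.[CH:6]1C[CH:3]=[CH:1][CH:7]=1.c1(cc(cc(C(F)(F)F)c1)C(F)(F)F)NC(Nc1cc(cc(C(F)(F)F)c1)C(F)(F)F)=S>>[CH:1]1=[CH:7][C@@H:6]2C[C@H:3]1[C@H:2](C(C(F)(F)F)=O)[C@H:5]2CCCCCCCC.FC(c1cc(cc(c1)NC(Nc1cc(C(F)(F)F)cc(c1)C(F)(F)F)=S)C(F)(F)F)(F)F`

Read left to right, the step is a Diels-Alder reaction of an unsaturated carbonyl compound with a thiourea beside it.

I read the left side. The substrate has its alkene between C5 and C2. C5 carries an unbranched chain of eight carbons. C2 carries a carbonyl group, and the carbonyl carbon carries a trifluoromethyl group. The two alkene carbons bear different groups. The cyclopentadiene has its double bonds at C6-C7 and C1-C3, joined through C7-C1. A methylene group closes the ring between C3 and C6. The diaryl thiourea has an aryl ring on each nitrogen, and each ring carries two trifluoromethyl groups. It stands unchanged on the right side.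

Now I read the right side. In the product, C5 is bonded to C6 and C2 is bonded to C3. C5-C6 forms. C2-C3 forms. C5-C2 drops to a single bond. C6-C7 and C1-C3 drop to single bonds. C7-C1 rises to a double bond.

I put the open points as questions. Are the new bonds equal in length at the saddle point? What bond order does each have there? How do the drawn double bonds stand in that same picture? I take them one at a time. The source of both geometries and energies is the neural network potential OrbMol v2. The potential stands in for ωB97M-V/def2-TZVPD. A small network taught on similar steps at the potential's target DFT level corrected both geometries and energies.

I go to the saddle point. C5-C6 in the transition state, 2.02 Å, is shorter than C2-C3, 2.60 Å. I set the product beside it. The product has C5-C6 of length 1.56 Å in the path's last minimum, with C2-C3 of length 1.59 Å at the product end of the path next to it.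

Lengths are one measure, and bond orders are another. Wiberg bond orders come from GFN2-xTB. The saddle point has a bond order of 0.43 for C5-C6 at the saddle point, and beside it a bond order of 0.11 for C2-C3. I turn to the substrate's alkene in the same picture and find a bond order of 1.36 for C5-C2. In the ring of the cyclopentadiene I find a bond order of 1.40 for C6-C7, a bond order of 1.56 for C1-C3 and a bond order of 1.36 for C7-C1.

That leaves the energy. What is the barrier, and where does the step lie overall? Counting starts at the starting minimum, in gas-phase electronic energy; at the start of the path the molecules form one complex. For the height, I take an activation barrier of 11.3 kcal/mol. For the whole step, I take a reaction energy of -21.4 kcal/mol from the first minimum to the last, with the products together as one complex. A single arrangement and conformer of the partners was followed, and a lower one is not ruled out. Not drawn is a hydrogen bond at all three points, from a hydrogen on nitrogen of the diaryl thiourea to a carbonyl oxygen. The carbonyl group on the alkene lies under the diene (endo), and the other approach is not told here.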